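The forecaster thought at once of a four-electron ring closure on seeing `[H]/[N:8]=[C:2](O)/[C:3](C)=[C:5](\N)O` beside `C[C:3]1=[C:2](O)[NH:8][C:5]1(N)O`. The chain runs N8, C2, C3, C5, and its two ends have to meet. C5-N8 forms, and the reacting atoms make a ring of four.

How would the open chain get there? The forecaster reasoned that the two ends would have to twist toward each other. It reasoned that the conjugated chain would give up its conjugation before any new bonding could pay for it.

What would the groups do? C5 carries an amino group and a hydroxyl group, C2 a hydroxyl group, C3 a methyl group. The forecaster judged that the two heteroatom groups on C5 would stabilise the open chain. It expected that stabilisation to be given up in the product, where C5 is a saturated ring carbon.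

Where on the path would the saddle point lie? The forecaster expected the closure to cost energy overall. It inferred that the transition state should therefore look like the closed ring, with the new bond already rather short and the twist far along.

How long would the new bond be, and how high the barrier? The forecaster expected the usual distance of such closures for the forming bond, somewhat above the final length. It expected the building of the small ring, the lost conjugation and the intrinsic cost of such closures to add to a high barrier.

Now the geometry. At the saddle point the calculation gives C5-N8 measuring 2.02 Å at the transition state, against C5-N8 measuring 1.52 Å at the product end of the path. On this distance: the blind forecast of 2.05 Å for C5-N8 at the transition state came out 0.03 Å too long, which counts as a hit.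

Next, how far have the bonds come? A word on terms: by bond order is meant the Wiberg bond order in the IAO basis, by charge the IAO charge. The calculation gives a bond order of 0.43 for C5-N8 at the transition state, and C5-N8 has covered 45% of the way to its product bond order. Along the chain it gives a bond order of 1.06 for C5-C3, a bond order of 1.42 for C2-C3 and a bond order of 1.35 for C2-N8. As for the course of the path, the path has a single stage. On the position of the saddle point: the blind forecast that the transition state would be late does not hold: this is a central transition state.

What happens to the charges at the two ends? For C5 the calculation gives a charge of 0.35 e on C5 at the reactant end of the path and a charge of 0.45 e on C5 at the transition state. For N8 it gives a charge of -0.54 e on N8 at the reactant end of the path and a charge of -0.55 e on N8 at the transition state.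

The energies remain. For these, what follows is electronic energy at B3LYP-D3(BJ)/def2-SVP in the gas phase wherever nothing else is named, with each barrier counted from the minimum at the reactant end of the path. From one end of the path to the other the calculation gives a reaction energy in electronic energy between the minima at the two ends of the path at B3LYP-D3(BJ)/def2-SVP in the gas phase that comes to 36.8 kcal/mol. Single points on the same structures give a barrier of 47.1 kcal/mol in electronic energy above the minimum at the reactant end of the path at ωB97M-V/def2-TZVP//B3LYP-D3(BJ)/def2-SVP in the gas phase. A second functional gives a barrier of 49.1 kcal/mol in electronic energy above the minimum at the reactant end of the path at M06-2X/def2-TZVP//B3LYP-D3(BJ)/def2-SVP in the gas phase. The level of the geometries itself gives a barrier of 49.4 kcal/mol in electronic energy above the minimum at the reactant end of the path at B3LYP-D3(BJ)/def2-SVP in the gas phase. On the height of the barrier: the blind forecast of 42.0 kcal/mol for the barrier in electronic energy above the minimum at the reactant end of the path at B3LYP-D3(BJ)/def2-SVP in the gas phase came out 7.4 kcal/mol too low.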